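The reactant `C=C(C)N[C:1]1(C)[O:2][O:6]1` holds a three-membered ring made of C1, O2 and O6. C1 also carries a methyl group and an amine nitrogen, and that nitrogen bears an isopropenyl group. Neither ring oxygen has any partner outside the ring.

What has to change to reach the product `C=C(C)N/[C:1](C)=[O+:2]\[O-:6]`? The ring opens. C1-O6 breaks, and C1-O2 rises to a double bond. The two oxygens stay joined. As drawn, O2 takes a formal positive charge and O6 a formal negative one, where the reactant is drawn with no formal charges at all. The methyl group, the nitrogen and the isopropenyl group are drawn the same on both sides.

How high is the saddle point of this ring opening? Before any energy is named its convention must be fixed: unless something else is named, an energy here is an electronic energy at B3LYP-D3(BJ)/def2-SVP in the gas phase, and a barrier is counted from the minimum at the reactant end of the path. The saddle point and the minima on both sides of it were optimised at that level, and the climb comes out as a barrier of 28.6 kcal/mol in electronic energy above the minimum at the reactant end of the path at B3LYP-D3(BJ)/def2-SVP in the gas phase. Where does the opened product lie? The calculation finds a 16.4 kcal/mol reaction energy in electronic energy between the minima at the two ends of the path at B3LYP-D3(BJ)/def2-SVP in the gas phase.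

What is left when the dispersion term is taken away and everything else is kept? Single points on the same structures yield a barrier of 29.2 kcal/mol in electronic energy above the minimum at the reactant end of the path at B3LYP/def2-SVP//B3LYP-D3(BJ)/def2-SVP in the gas phase. For the term itself, at B3LYP-D3(BJ)/def2-SVP, in electronic energy, the D3(BJ) dispersion term moves the barrier, counted from the minimum at the reactant end of the path, by 0.5 kcal/mol, which counts as about the same. The two ends of the path are then separated by a 16.7 kcal/mol reaction energy in electronic energy between the minima at the two ends of the path at B3LYP/def2-SVP//B3LYP-D3(BJ)/def2-SVP in the gas phase.

What does the next level make of the same structures? Here the ring opening has a barrier of 31.9 kcal/mol in electronic energy above the minimum at the reactant end of the path at M06-2X/def2-TZVP//B3LYP-D3(BJ)/def2-SVP in the gas phase. Set against the geometry's own level, in electronic energy in the gas phase, the change from B3LYP-D3(BJ)/def2-SVP to M06-2X/def2-TZVP//B3LYP-D3(BJ)/def2-SVP raises the barrier, counted from the minimum at the reactant end of the path, by 3.3 kcal/mol. For the product this level gives a 20.7 kcal/mol reaction energy in electronic energy between the minima at the two ends of the path at M06-2X/def2-TZVP//B3LYP-D3(BJ)/def2-SVP in the gas phase.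

And the remaining level? The opened product stands at a 19.7 kcal/mol reaction energy in electronic energy between the minima at the two ends of the path at ωB97M-V/def2-TZVP//B3LYP-D3(BJ)/def2-SVP in the gas phase. The saddle point has a barrier of 30.1 kcal/mol in electronic energy above the minimum at the reactant end of the path at ωB97M-V/def2-TZVP//B3LYP-D3(BJ)/def2-SVP in the gas phase. Against the level of the geometry, in electronic energy in the gas phase, the change from B3LYP-D3(BJ)/def2-SVP to ωB97M-V/def2-TZVP//B3LYP-D3(BJ)/def2-SVP raises the barrier, counted from the minimum at the reactant end of the path, by 1.5 kcal/mol.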